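`[NH:3]([C:8](/[CH:2]=[CH:4]/c1ccc(cc1)CCCCC)=[O:6])[c:5]1[cH:1]ccc2cc(oc21)-c1n[nH]nn1`

Rings first, then, for your question of what turns in this molecule. A benzene ring bears a pentyl chain and, on the opposite ring carbon, the alkene C4-C2. That alkene leads to the carbonyl carbon C8, which holds O6 and is bonded to N3. N3 carries H3 and joins the second ring system at C5. That system is a benzofuran: a benzene ring sharing an edge with a furan ring. C5 belongs to its benzene ring, beside the fusion carbon that holds the furan oxygen, and C1 is the ring neighbour of C5 on its other side. A tetrazole ring hangs by a single bond from the furan carbon next to that oxygen, with its hydrogen on a ring nitrogen.

Here is the drawing: `[NH:3]([C:8](/[CH:2]=[CH:4]/c1ccc(cc1)CCCCC)=[O:6])[c:5]1[cH:1]ccc2cc(oc21)-c1n[nH]nn1`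

The source of both geometries and energies is OrbMol v2, a neural network potential. Now for the motion. The step is a turn around the carbon-nitrogen bond in an N-aryl amide. The axis is C8-N3. On the C8 end sit O6 and C2, with the alkene and its benzene ring beyond them. On the N3 end sit H3 and C5, with the whole benzofuran beyond them.

The drawing gives the bonds and leaves the shape open. Which atom lies on the side of O6 at each end of the turn? What happens to the axis and to the bonds around N3 on the way? Do the neighbouring bonds stay still, or do the benzofuran and the alkene turn as well? What does the passage cost in energy?

Begin with the atoms that swap places. The side of O6 is held by C5 in the starting form and by H3 in the final form. The torsion O6-C8-N3-H3 runs from about 180° through 69° at the top of the barrier to about 10°. The torsion O6-C8-N3-C5 goes from about 0° in the starting form to -62° at the top of the barrier and to about -170° in the final form. At the top of the barrier C5 and H3 straddle the carbonyl plane and lean toward O6.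

Now read the axis and the nitrogen. C8-N3 runs from 1.37 Å through 1.45 Å at the top of the barrier to 1.38 Å. The total of the bond angles around N3 moves from 360° through about 340° at the top of the barrier to 360°. C8-C2 is 1.49 Å in the starting form, 1.47 Å at the top of the barrier and 1.48 Å in the final form. OrbMol v2 mimics ωB97M-V/def2-TZVPD.

Next come the neighbouring bonds. A turn about N3-C5 comes with the motion. At the top of the barrier the departure from flat about N3-C5 comes to about 30°; it is about 5° in the starting form and about 40° in the final form. The twist about C2-C8 (zero when flat) goes from about 5° in the starting form to about 0° at the top of the barrier and to about 15° in the final form.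

Last come the energies. Numbers mean gas-phase electronic energy, measured from the starting form, unless said otherwise. The turn costs a 15.6 kcal/mol barrier in electronic energy. The path started from a single initial conformer. The second minimum sits 3.2 kcal/mol above the first in electronic energy. The profile also gives a barrier of 12.4 kcal/mol in electronic energy for the way back. Thermal terms give a free energy barrier of 15.2 kcal/mol at 298 K and one atmosphere (low modes after Grimme). In free energy at 298 K, the end minus the start is 3.2 kcal/mol. Just one of the two paths over the top was followed.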